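`C[C:3]#[N+:2][O-:5].COC(=O)[C:6]#[C:9]C(F)(F)F`

The ring to hold in my head is the one at the saddle point: five reacting atoms, C3, N2, O5, C6 and C9, drawn from two molecules. The reaction as drawn: `C[C:3]#[N+:2][O-:5].COC(=O)[C:6]#[C:9]C(F)(F)F>>COC(=O)[c:6]1[o:5][n:2][c:3](C)[c:9]1C(F)(F)F`.

Left side first. `C[C:3]#[N+:2][O-:5]` is a short chain: C3 carries the methyl group and is triple-bonded to N2, N2 carries a formal plus charge, and O5, singly bonded to N2, carries a formal minus charge. Its two ends are C3 and O5. `COC(=O)[C:6]#[C:9]C(F)(F)F` has one triple bond, C9-C6, with the ester group on C6 and the trifluoromethyl group on C9. Its two ends are C6 and C9. Two pairings of these ends can be drawn, and the product says which one this step is.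

In `COC(=O)[c:6]1[o:5][n:2][c:3](C)[c:9]1C(F)(F)F`, O5 is bonded to C6 and C3 is bonded to C9. C3-C9 forms, a new carbon-carbon bond, and O5-C6 forms, a new carbon-oxygen bond. Those two bonds join the molecules into one. Walking round the drawn product ring gives O5, N2, C3, C9, C6 and back to O5, five members, with the ester group on C6, the methyl group on C3 and the trifluoromethyl group on C9. N2-O5 is drawn as a single bond on both sides. C3-N2 and C9-C6, triple on the left, are ring bonds on the right. The product holds every atom of both molecules.

What remains is the height of the barrier to this ring.

No structure was relaxed in a solvent: each number there rests on single points at the gas-phase geometries and is set against the gas phase; energies are electronic, at B3LYP-D3(BJ)/def2-SVP, the barrier counted from the complex of the two partners; 0.5 kcal/mol or less counts as about the same.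

For the closure of this ring the calculation finds a barrier of 12.6 kcal/mol in the gas phase.

With the conductor-like model, acetonitrile raises the barrier by 0.2 kcal/mol; toluene raises it by 0.1 kcal/mol: both count as about the same as in the gas phase.

With SMD, acetonitrile raises the barrier by 0.5 kcal/mol; toluene raises it by 0.6 kcal/mol: the first counts as about the same as in the gas phase.

For each solvent the two continuum models, the conductor-like one and SMD, give barriers within 0.5 kcal/mol of each other.

Charges are IAO charges.

As drawn, C3 is the carbon bearing the methyl group, N2 the nitrogen with the plus charge, O5 the oxygen with the minus charge, C6 the carbon bearing the ester group and C9 the carbon bearing the trifluoromethyl group; C3-C9 and O5-C6 form, and C3-N2 and C9-C6 go from triple bonds to ring bonds.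

Signs aside, the labelled atoms bear about as much charge at the transition state as at the reactant end of the path.

In every 100 steps computed alike whose labelled atoms bear about as much charge, signs aside, at the transition state, acetonitrile in the conductor-like model lowers the barrier in 48, raises it in 17 and leaves it about the same in 35: this step belongs to the 35 with about the same barrier; in SMD acetonitrile leaves this step's barrier about the same.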